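`Cc1ccc([C@@H:9]([CH:3]=[CH2:4])[O:5][C:2](C(F)(F)F)=[NH:8])cc1`

Before anything else, look at what sits on the reacting atoms. C2 carries the trifluoromethyl group and is bonded to O5 and N8, and N8 bears one hydrogen. C9 carries the tolyl group and is bonded to O5 and C3. C4 is the methylene end of the alkene. Here is the step as drawn: `Cc1ccc([C@@H:9]([CH:3]=[CH2:4])[O:5][C:2](C(F)(F)F)=[NH:8])cc1>>Cc1ccc(/[CH:9]=[CH:3]/[CH2:4][NH:8][C:2](C(F)(F)F)=[O:5])cc1`.

The step drawn here, read from left to right, is a [3,3]-sigmatropic rearrangement of an allylic imidate to an amide (the Overman type).

What changes? N8-C4 forms and O5-C9 breaks. C2-O5 rises to a double bond while N8-C2 drops to a single bond. C9-C3 rises to a double bond while C3-C4 drops to a single bond. The ring of six reacting atoms at the transition state is a chair.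

How high should the barrier be? The forecaster reasoned that the trifluoromethyl group should weaken the carbon-oxygen bond being broken. It reasoned that the tolyl group should help a positive charge developing on C9. The forecaster expected these effects to lower the barrier relative to an unsubstituted allylic imidate. And the overall energy? The forecaster expected a clearly downhill step. It reasoned that the amide carbonyl would be much more stable than the imidate. It also expected a gain from moving the alkene into conjugation with the aromatic ring.

Now to the calculation. What follows is electronic energy at ωB97M-V/def2-TZVP on geometries from B3LYP-D3(BJ)/def2-SVP in the gas phase, with each barrier counted from the reactant at its lowest located minimum, wherever nothing else is named. The saddle point stands at a barrier of 33.4 kcal/mol above the reactant at its lowest located minimum, in electronic energy at ωB97M-V/def2-TZVP//B3LYP-D3(BJ)/def2-SVP in the gas phase. The blind forecast of 25.0 kcal/mol for the barrier in electronic energy above the reactant at its lowest located minimum at ωB97M-V/def2-TZVP//B3LYP-D3(BJ)/def2-SVP in the gas phase lies 8.4 kcal/mol under the calculated value.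

Is that the only number you can call the barrier? Change the kind of energy and see. Zero-point energy is the vibrational energy that a molecule keeps even in its lowest state. With that term included, you have a barrier of 32.0 kcal/mol above the reactant at its lowest located minimum, in electronic energy with zero-point energy at ωB97M-V/def2-TZVP//B3LYP-D3(BJ)/def2-SVP in the gas phase. Enthalpy brings a barrier of 31.8 kcal/mol above the reactant at its lowest located minimum, in enthalpy at ωB97M-V/def2-TZVP//B3LYP-D3(BJ)/def2-SVP in the gas phase. Next comes a barrier of 31.6 kcal/mol above the reactant at its lowest located minimum, in free energy (harmonic, 1 atm) at ωB97M-V/def2-TZVP//B3LYP-D3(BJ)/def2-SVP in the gas phase. What about the low modes? Their treatment gives a barrier of 32.0 kcal/mol above the reactant at its lowest located minimum, in free energy (low modes after Grimme, 1 atm) at ωB97M-V/def2-TZVP//B3LYP-D3(BJ)/def2-SVP in the gas phase. And the standard state? Switch it and you have a barrier of 31.6 kcal/mol above the reactant at its lowest located minimum, in free energy (harmonic, 1 M) at ωB97M-V/def2-TZVP//B3LYP-D3(BJ)/def2-SVP in the gas phase. Switch it with the low modes treated and you have a barrier of 32.0 kcal/mol above the reactant at its lowest located minimum, in free energy (low modes after Grimme, 1 M) at ωB97M-V/def2-TZVP//B3LYP-D3(BJ)/def2-SVP in the gas phase.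

From where do you count? Start at the path's own end and you have a barrier of 24.6 kcal/mol above the minimum at the reactant end of the path, in electronic energy at ωB97M-V/def2-TZVP//B3LYP-D3(BJ)/def2-SVP in the gas phase.

Where does the step lead? The step has a reaction energy of -26.5 kcal/mol between the minima at the two ends of the path, in electronic energy at ωB97M-V/def2-TZVP//B3LYP-D3(BJ)/def2-SVP in the gas phase. You also have a reaction energy of -30.6 kcal/mol between the minima at the two ends of the path, in electronic energy at B3LYP-D3(BJ)/def2-SVP in the gas phase. The calculation adds a reaction energy of -17.7 kcal/mol between the reactant and the product, each at its lowest located minimum, in electronic energy at ωB97M-V/def2-TZVP//B3LYP-D3(BJ)/def2-SVP in the gas phase. For the whole reaction, the blind forecast of -20.0 kcal/mol for the reaction energy in electronic energy between the reactant and the product, each at its lowest located minimum at ωB97M-V/def2-TZVP//B3LYP-D3(BJ)/def2-SVP in the gas phase lies 2.3 kcal/mol under the calculated value.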